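Start at the reactant end of the path, before any bond has started to change, with the whole reaction drawn out: `C[B:5](C)[CH2:9]/[CH:3]=[CH:7]/C1CC1>>C[B:5](C)[C@@H:7](C1CC1)[CH:3]=[CH2:9]`. As drawn, from left to right, this step is a 1,3-borotropic shift of an allylboron compound.

Take the left side. The boron atom B5 carries two methyl groups and a third carbon, the methylene carbon C9. C9 holds two hydrogens and joins the chain to C3. C3 carries one hydrogen and is double-bonded to C7. C7 also carries one hydrogen, and its remaining substituent is a cyclopropyl group. So boron stands at one end of a three-carbon unit and the cyclopropyl group at the other end. Neither methyl group sits on the carbon chain, and C3 and C9 bear no carbon substituent beyond the chain itself.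

Now the right side, an isomer with the same atoms in a new order. B5 keeps its two methyl groups, and its third carbon is now C7. C7 holds B5, the cyclopropyl group, one hydrogen and C3. Those are four different groups, and the product is drawn as a single stereoisomer at that carbon. C3 is now double-bonded to C9, and C9 has become a methylene end, so C3 and C9 make up a vinyl group on C7. Read outward from boron, the chain runs C9, C3, C7 on the left and C7, C3, C9 on the right. Boron has three carbon neighbours on both sides of the arrow, and neither side has a formal charge.

Comparing the two drawings gives the list of bonds that change. B5-C7 forms. B5-C9 breaks. C9-C3 rises to a double bond. C3-C7 drops to a single bond. All four changes belong to the same step. The two methyl groups stay on B5 throughout, and the cyclopropyl group stays on C7. The boron therefore leaves the unsubstituted methylene end of the chain and arrives at the end that bears the cyclopropyl group.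

How far a bond has come means the share that it has made of its change in Wiberg bond order between the path's two ends; energies are electronic, at B3LYP-D3(BJ)/def2-SVP, in the gas phase, counted from the minimum at the reactant end of the path. The step has a barrier of 16.2 kcal/mol and a reaction energy of +4.5 kcal/mol. At the saddle point B5-C7 measures 1.75 Å (bond order 0.65) and B5-C9 measures 1.94 Å (bond order 0.50). The 135 steps of its class, computed alike, have a median of 54% for how far the two forming and breaking bonds have come at the saddle point, and eight of ten lie between 49% and 59%; here it is 59% on the mean: this step lies at the upper edge of that span, within a point of its end. Of these steps the half with a reaction energy of +4.5 kcal/mol or under has its saddle points at a median of 52%, the other half at 54%: 2 points apart, the less uphill half the less far along, but step by step the tie is weak (a correlation of +0.49 between reaction energy and progress; under +0.50): in this class the two halves do not part clearly; this step is of the less uphill half. Three classes computed alike, in the order of their median reaction energies, each with that median and with the median of how far the bonds have come at its saddle points: a gas-phase shift of a hydrogen from oxygen to silicon within the Lewis adduct of a silylene with a single water or alcohol molecule, the second half of the insertion into the O-H bond, 97 steps: -55.3 kcal/mol, 60%; a Diels-Alder reaction of a 2-pyrone with an alkene, 34 steps: -13.6 kcal/mol, 40%; this step's class, 135 steps: +4.5 kcal/mol, 54%. A next step of this step's class has 5 points to allow for around the class's median: eight of ten or more of its steps keep within that. At the more reliable ωB97M-V/def2-TZVP the median reaction energy for the Diels-Alder reaction of a 2-pyrone with an alkene would be about -21 kcal/mol in place of -13.6 kcal/mol.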